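Take the reaction as drawn, `[O:3]=[CH2:7].N[CH:8]([NH2:4])[CH3:6]>>[OH:3][CH2:7][CH3:6].[H]/[N:4]=[CH:8]\N`, and look at what sits on the reacting atoms. This step is classed by the bonds that change in it: a carbon-carbon bond forms, a hydrogen-oxygen bond forms, a carbon-carbon bond breaks, a hydrogen-nitrogen bond breaks, a carbon-nitrogen single bond becomes a double bond and a carbon-oxygen double bond becomes a single bond; the other members are steps that start from two molecules, taken from a public data set and computed anew, that share this pattern. Of a structure only the changing bonds, and which of them have an atom in common, decide on membership; 10 non-hydrogen atoms is the largest member's size. What do you see on the left? One molecule is formaldehyde: O3 is double-bonded to C7, and C7 carries two hydrogens. The other is an ethane skeleton with two amino groups on one carbon. That carbon, C8, holds the amino group of N4, a second amino group, one hydrogen and the methyl carbon C6. N4 carries H4 and one further hydrogen. Which bonds change, then? C6-C8 breaks, and C7-C6 forms, so the methyl group ends up on the carbon of the formaldehyde. H4-N4 breaks, and O3-H4 forms. C8-N4 rises to a double bond, and C7-O3 drops to a single bond. What about the saddle point? There the reacting atoms form a ring of six atoms. And what comes out? You get ethanol, with its new carbon-carbon bond at C7 and the former H4 on O3, and formamidine, where N4 now bears a single hydrogen. Gas phase, electronic energies, barriers from the separated molecules; the geometries come from B3LYP-D3(BJ)/def2-SVP. This step's barrier reads 50.6 kcal/mol at B3LYP/def2-SVP and 46.0 kcal/mol at B3LYP-D3(BJ)/def2-SVP, a move by -4.6 kcal/mol. Eight of ten of the 98 steps of its class computed alike show a move between -8.4 kcal/mol and -5.4 kcal/mol, with a median of -7.1 kcal/mol: this step lies over the upper end of that span. What carries over to a next step computed alike is the barrier at B3LYP/def2-SVP plus the class's median, with an allowance of 1.7 kcal/mol, as an estimate of the barrier at B3LYP-D3(BJ)/def2-SVP: in the class itself that held for eight of ten or more of the steps. With nothing added this step's barriers at B3LYP/def2-SVP and at B3LYP-D3(BJ)/def2-SVP lie 4.6 kcal/mol apart; the class's median added gives a sum of 43.5 kcal/mol, 2.5 kcal/mol away: outside the allowance. The 98 steps counted include this step.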